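`COC(=O)[N:9]=[N+:6]=[N-:3].CC(=O)N(C)[CH:2]=[CH2:4]`

The ring in which the bonds change has five atoms, N9, N6, N3, C4 and C2, and the whole step as drawn is `COC(=O)[N:9]=[N+:6]=[N-:3].CC(=O)N(C)[CH:2]=[CH2:4]>>COC(=O)[N:9]1[N:6]=[N:3][CH2:4][C@@H:2]1N(C)C(C)=O`. The step drawn here, read from left to right, is a 1,3-dipolar cycloaddition of an azide to an alkene.

The azide `COC(=O)[N:9]=[N+:6]=[N-:3]` is a chain of three nitrogens. N9 carries the ester group, N6 stands in the middle with a formal positive charge, and N3 is the terminal atom with a formal negative charge. The alkene `CC(=O)N(C)[CH:2]=[CH2:4]` has two carbons joined by a double bond: C2 bears the amide nitrogen, with its methyl and acetyl groups, and C4 is the methylene end. The product `COC(=O)[N:9]1[N:6]=[N:3][CH2:4][C@@H:2]1N(C)C(C)=O` contains a five-membered ring, in which the ester group stays on N9 and the amide nitrogen stays on C2, so these two substituents end up on neighbouring ring atoms.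

Two bonds form, N9-C2 and N3-C4. Each joins a nitrogen of the azide to a carbon of the alkene: the ester-bearing N9 goes to the amide-bearing C2, and the terminal N3 goes to the methylene carbon C4. N9-N6 drops to a single bond, and C2-C4 drops to a single bond. N6 and N3 are drawn with a double bond on both sides of the arrow.

Three things stay open in these drawings: where the transition state stands on the way, how high it lies, and whether the new bonds change together or one after the other. The bond orders are of Wiberg's kind, in the IAO basis. As a convention for all that comes, the setting, unless another is named: electronic energy, B3LYP-D3(BJ)/def2-SVP, the gas phase, with a barrier measured from the complex of the two partners.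

Where does the transition state stand on the way? 39% of the stretch of the path in which the bonds change lies before the transition state. How far have the forming bonds come at that saddle point? At the transition state the two forming bonds stand, on average, at 34% of their change in bond order; under 40% counts as early and over 60% as late, so it is early; the per cent of the stretch measures something else, the place on the way. Which of the two new bonds has come further there? At the transition state, N9-C2 is less advanced than N3-C4. How high does the transition state lie? The calculation gives a 21.1 kcal/mol barrier above the complex of the two partners, in electronic energy at B3LYP-D3(BJ)/def2-SVP in the gas phase. Beside it stands a 24.7 kcal/mol barrier above the complex of the two partners, in electronic energy at ωB97M-V/def2-TZVP//B3LYP-D3(BJ)/def2-SVP in the gas phase.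

Now the distances N9-C2 and N3-C4 are the ones to read. 49% of the way along the stretch of the path in which the bonds change, the electronic energy at B3LYP-D3(BJ)/def2-SVP in the gas phase lies 19.9 kcal/mol above the complex of the two partners; N9-C2 measures 2.19 Å (bond order 0.34), N3-C4 measures 1.90 Å (0.59).

Do N9-C2 and N3-C4 change together, or one after the other? Along the path N3-C4 changes before N9-C2. In figures, N3-C4 has made half of its change by 44% of the stretch of the path in which the bonds change, and N9-C2 has made half of its change by 63% of that stretch. The path runs in one stage.

The same two bonds, N9-C2 and N3-C4, remain the ones to read. 99% of the way along the stretch of the path in which the bonds change, the electronic energy at B3LYP-D3(BJ)/def2-SVP in the gas phase lies 9.1 kcal/mol below the complex of the two partners; N9-C2 measures 1.62 Å (bond order 0.85), N3-C4 measures 1.48 Å (0.99). The path goes on beyond the point at 99% of that stretch: the energy there is still 9.3 kcal/mol above the minimum at the product end of the path. The step has a reaction energy of -18.4 kcal/mol between the minima at the two ends of the path, in electronic energy at B3LYP-D3(BJ)/def2-SVP in the gas phase.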